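The forecaster thought first of what the ring gives up. We have `CN1NC(=O)CC1=O` on the board, a five-membered ring holding two nitrogens and two carbonyl carbons with a methylene between them. On the other side of the arrow stand `C=C=O` and `CN1NC1=O`, a three-membered ring. Let us write it with labels, `C[N:6]1N[C:7](=O)[CH2:2][C:4]1=[O:9]>>[O:9]=[C:4]=[CH2:2].C[N:6]1N[C:7]1=O`, and read off the bookkeeping: N6-C7 forms, C2-C7 breaks, N6-C4 breaks. N6 carries the methyl group and moves from one carbonyl carbon to the other, while C2 leaves with C4 and O9.

The forecaster reasoned that the reactant is a comfortable, stabilised ring. It reasoned that the products, a cumulene and a very small ring, would keep hardly any of that stabilisation. The step should therefore cost a great deal of energy, and the forecaster concluded that the transition state would be late and product-like. The forecaster argued that the lone pair on N6 is tied up with the C4 carbonyl, so that its attack on C7 would stay weak until the amide bond had been pulled apart. It expected N6-C4 to be greatly stretched at the saddle point. It expected N6-C7 to be on the short side, yet still longer than an ordinary amide bond. The forecaster judged that the substituents would give no electronic help, and it guessed a very high barrier.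

Now we turn to the optimised saddle point and begin with its geometry. For the new bond of the small ring the calculation has N6-C7 measuring 1.55 Å at the transition state, on its way to N6-C7 measuring 1.37 Å at the product end of the path. The blind forecast of 1.75 Å for N6-C7 at the transition state came out 0.20 Å too long.

Next we ask about the amide bond that has to go. It starts as N6-C4 measuring 1.38 Å at the reactant end of the path, and at the top of the path we find N6-C4 measuring 1.56 Å at the transition state. On this distance, the forecast of 2.15 Å for N6-C4 came out 0.59 Å too long.

The third bond is the carbon-carbon one. The computed structures show C2-C7 measuring 1.52 Å at the reactant end of the path and then C2-C7 measuring 2.31 Å at the transition state. The motion across the saddle point has a single imaginary frequency of 370i cm-1, and of the stretching of the three forming and breaking bonds in the imaginary mode, C2-C7 makes up 80%.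

How far has each bond come? A word on terms before we answer: by bond order is meant the Wiberg bond order in the IAO basis, by charge the IAO charge. N6-C7 stands at 65% of its change in bond order at the transition state. C2-C7 stands at 71% of its change in bond order. N6-C4 stands at 35% of its change in bond order. On average the three forming and breaking bonds stand at 57% of their change in bond order. Where that puts the saddle point along the path is our next question, and the blind forecast that the transition state would be late does not hold: the saddle point is central.

We also want to know how the two bonds at N6 stand to each other. Along the path N6-C7 changes before N6-C4, and the path runs in one stage. The forecaster's guess that the attack on C7 would stay weak until the amide bond had been pulled apart does not hold.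

What remains on the whiteboard is the energy. The convention comes ahead of any value: unless something else is named, an energy here is an electronic energy at B3LYP-D3(BJ)/def2-SVP in the gas phase, and a barrier is counted from the minimum at the reactant end of the path. Between its two ends the step has a reaction energy in electronic energy between the minima at the two ends of the path at B3LYP-D3(BJ)/def2-SVP in the gas phase that comes to 71.7 kcal/mol. We can look at the height of the saddle point with two other functionals on the same geometry. One of them yields a barrier in electronic energy above the minimum at the reactant end of the path at M06-2X/def2-TZVP//B3LYP-D3(BJ)/def2-SVP in the gas phase that comes to 92.8 kcal/mol. The other yields a barrier in electronic energy above the minimum at the reactant end of the path at ωB97M-V/def2-TZVP//B3LYP-D3(BJ)/def2-SVP in the gas phase that comes to 94.2 kcal/mol. At the level of the geometry itself we arrive at a barrier in electronic energy above the minimum at the reactant end of the path at B3LYP-D3(BJ)/def2-SVP in the gas phase that comes to 93.5 kcal/mol. The blind forecast of 68.0 kcal/mol for the barrier in electronic energy above the minimum at the reactant end of the path at B3LYP-D3(BJ)/def2-SVP in the gas phase came out 25.5 kcal/mol too low.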